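`COC(OC)[C:5](=[O:7])[CH:1]=[C:3]=[O:2].[CH2:6]=[O:9]>>COC(OC)[C:5]1=[CH:1][C:3](=[O:2])[O:9][CH2:6][O:7]1`

`FC(F)(F)[C:5]([CH:1]=[C:3]=[O:2])=[O:7].[CH2:6]=[O:9]>>FC(F)(F)[C:5]1=[CH:1][C:3](=[O:2])[O:9][CH2:6][O:7]1`

One class holds both reactions shown: taken from left to right as drawn, either one is a [4+2] cycloaddition of an alpha-oxoketene with a carbonyl compound to a 1,3-dioxin-4-one.

Both reactions use the same partner, formaldehyde, with its carbon C6 and its oxygen O9. Beside formaldehyde, the left-hand side of each holds an alpha-oxoketene: the ketene carbons C1 and C3, with O2 on C3, are attached to the ketone carbon C5, which bears the oxygen O7. The right-hand side of each is a single molecule with a six-membered ring that holds two oxygen atoms. The ring atoms, in sequence, are C5, C1, C3, O9, C6 and O7. The new bonds are O7-C6 and C3-O9. C5-C1 rises to a double bond. O7-C5, C1-C3 and C6-O9 each drop to a single bond. As drawn, no pair of atoms loses its bond outright. The one group that is changed stands on C5: a dimethoxymethyl group in the dimethoxymethyl member, a trifluoromethyl group in the trifluoromethyl member. On the left-hand side that group sits on the ketone carbon, on the right-hand side on the ring carbon double-bonded to C1. In both members it therefore stands on an atom whose bonds change, and O7 and C1 are the neighbours of that atom.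

Right-hand side less left-hand side, taken between the separate, relaxed molecules of the two sides: that is either member's reaction energy; which member has the lower, that is the more negative, reaction energy is said only for differences above 1.0 kcal/mol; what is compared throughout is the electronic reaction energy in the gas phase; reactants and products keep the structures optimised at B3LYP-D3(BJ)/def2-SVP, at whichever level their energy is computed.

The dimethoxymethyl member's reaction energy at B3LYP-D3(BJ)/def2-SVP amounts to -33.4 kcal/mol, the trifluoromethyl member's to -35.2 kcal/mol: the trifluoromethyl member is lower in reaction energy by 1.8 kcal/mol.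

At B3LYP-D3(BJ)/def2-TZVP the dimethoxymethyl member shows a reaction energy of -27.6 kcal/mol, the trifluoromethyl member one of -28.8 kcal/mol: a difference of 1.2 kcal/mol, and the trifluoromethyl member lies lower.

Subtracting the dimethoxymethyl member's reaction energy from the trifluoromethyl member's gives the energy of a formal exchange: the trifluoromethyl member's reaction forwards, the dimethoxymethyl member's backwards.

On going from B3LYP-D3(BJ)/def2-SVP to B3LYP-D3(BJ)/def2-TZVP the reaction energy of the dimethoxymethyl member shifts by +5.8 kcal/mol, the one of the trifluoromethyl member by +6.4 kcal/mol; the difference between the two changes by 0.6 kcal/mol, from -1.8 kcal/mol to -1.2 kcal/mol.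

For 824 pairs from 468 reactions of the class, one reaction energy shifts by 7.5 kcal/mol and a pair's difference by 0.5 kcal/mol (median sizes); in eight pairs out of ten the difference changes by 1.0 kcal/mol at most; of 551 pairs with a lower member at B3LYP-D3(BJ)/def2-SVP, that member is still the lower at B3LYP-D3(BJ)/def2-TZVP in 502, the other one in none, and the call is too close in 49; that count includes this pair.

Given a further pair from this class, take the difference as it stands at B3LYP-D3(BJ)/def2-SVP and use that value at B3LYP-D3(BJ)/def2-TZVP: eight pairs out of ten stay within 1.0 kcal/mol; the lower member stays the lower in 502 of 551 pairs that can be ranked; one reaction energy alone shifts by 7.5 kcal/mol in the median, at least double the 0.5 kcal/mol of a difference; the accuracy of either level is not what these counts test.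

Held against that rule, this pair's difference changes by 0.6 kcal/mol, within the rule's 1.0 kcal/mol; the ranking is the same both times: the trifluoromethyl member lies lower at B3LYP-D3(BJ)/def2-SVP and at B3LYP-D3(BJ)/def2-TZVP.

How often such an estimate holds was counted on some computed cases of the class; for further cases it may hold less often.

On the same geometries the more reliable ωB97M-V/def2-TZVP gives reaction energies of -33.9 kcal/mol for the dimethoxymethyl member and -34.1 kcal/mol for the trifluoromethyl member. By those values the two reaction energies are too close to rank.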